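The eye goes straight to the ring that opens: `C1COC([C:6]2=[CH:1][CH2:5][S:2][CH:3]=[CH:8]2)O1>>C1COC(/[C:6](=[CH:8]/[CH:3]=[S:2])[CH:1]=[CH2:5])O1`. The six-membered ring of the reactant holds S2, C3, C8, C6, C1 and C5. Its two double bonds are C8-C3 and C1-C6. C5 is the saturated ring carbon, carries two hydrogens and is bonded to S2 and C1. C6 carries a five-membered ring with two oxygen atoms, and this group stays on C6 in the product. The open chain runs C5, C1, C6, C8, C3, S2, with a methylene end at C5 and a thiocarbonyl group at the other end. S2-C5 breaks. C5-C1 rises to a double bond, C1-C6 drops to a single bond, C6-C8 rises to a double bond, C8-C3 drops to a single bond and S2-C3 rises to a double bond. As drawn, from left to right, this step is a six-electron ring opening of a 2H-thiopyran, in which the bond from sulfur to the saturated ring carbon breaks, to an open-chain thiocarbonyl compound with a cis middle double bond.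

The forecaster pictured the six electrons of the ring reorganising as the sulfur-carbon single bond parts. The forecaster judged the group on C6 to be a saturated substituent that would leave the barrier near that of the bare ring. The forecaster reasoned that two things would decide the barrier: the weak carbon-sulfur single bond to be broken and the weak carbon-sulfur double bond to be formed. The forecaster argued that a thiocarbonyl group would be a poor partner compared with a carbonyl group. The forecaster concluded that the open chain would be less stable than the closed ring and that the step would run uphill. The barrier was expected to be that of a thermal ring opening made harder by the reluctant thiocarbonyl group. The forecaster reasoned that the transition state of such a step would lie late, toward the product side. It inferred that S2-C5 would already be stretched there. The forecaster assumed that carbon-sulfur bonds would be long to begin with and that the partly broken bond would be long as well.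

The path has a single stage. The optimised structures have S2-C5 at 1.84 Å at the reactant end of the path and S2-C5 at 2.62 Å at the transition state. The forecast of 2.35 Å for S2-C5 came out 0.27 Å too short.

How far have the bonds come at that point? By bond order is meant the Wiberg bond order in the IAO basis, by charge the IAO charge, at B3LYP-D3(BJ)/def2-SVP. The bond that breaks keeps a bond order of 0.31 for S2-C5 at the transition state. The three bonds that end up double carry a bond order of 1.60 for S2-C3, a bond order of 1.58 for C5-C1 and a bond order of 1.45 for C6-C8. The two bonds that end up single carry a bond order of 1.29 for C1-C6 and a bond order of 1.34 for C8-C3. S2-C5 stands at 75% of its change in bond order, and the blind forecast that the transition state would be late holds: the transition state is late.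

The two atoms of the breaking bond appear in the calculation with S2 with a charge of 0.18 e at the reactant end of the path and C5 with a charge of -0.31 e. The same two atoms then carry S2 with a charge of -0.03 e at the transition state and C5 with a charge of -0.21 e.

The question now turns to energies. Here the level is ωB97M-V/def2-TZVP//B3LYP-D3(BJ)/def2-SVP in the gas phase, energies are told in free energy (harmonic, 1 M) and a barrier is measured from the reactant at its lowest located minimum, save where something else is named. Between the two ends of the path the computed profile places an 18.3 kcal/mol reaction energy in free energy (harmonic, 1 M) between the reactant and the product, each at its lowest located minimum at ωB97M-V/def2-TZVP//B3LYP-D3(BJ)/def2-SVP in the gas phase. The medium comes next. The barrier, counted from the reactant at its lowest located minimum, moves by 0.2 kcal/mol on the way from the gas phase into the SMD (solvation model based on density) continuum model of acetonitrile, at B3LYP-D3(BJ)/def2-SVP, in electronic energy: the two values count as about the same. The barrier, counted from the reactant at its lowest located minimum, moves by 0.1 kcal/mol on the way from the gas phase into the SMD (solvation model based on density) continuum model of toluene, at B3LYP-D3(BJ)/def2-SVP, in electronic energy: the two values count as about the same.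

How high is the barrier itself? In the calculation, with the saddle point and the minima on both sides kept as optimised at B3LYP-D3(BJ)/def2-SVP, the barrier in free energy (harmonic, 1 M) above the reactant at its lowest located minimum in the gas phase comes to 23.3 kcal/mol at B3LYP-D3(BJ)/def2-SVP, 23.7 kcal/mol at B3LYP-D3(BJ)/def2-TZVP, 28.8 kcal/mol at PBE0-D3(BJ)/def2-TZVP, 28.8 kcal/mol at ωB97X-D/6-311+G(d,p) and 31.0 kcal/mol at ωB97M-V/def2-TZVP. The blind forecast of 29.0 kcal/mol for the barrier in free energy (harmonic, 1 M) above the reactant at its lowest located minimum at ωB97M-V/def2-TZVP//B3LYP-D3(BJ)/def2-SVP in the gas phase came out 2.0 kcal/mol too low, which counts as a hit.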